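`C/[N:4]=[N+:2](\C)[N-:7]C(=O)C(F)F.Br[C:1]#[CH:3]>>C[N:4]1[N:2](C)[N:7](C(=O)C(F)F)[C:1](Br)=[CH:3]1`

`C/[N:4]=[N+:2](\C)[N-:7]C(=O)C(F)F.C[C:1]#[CH:3]>>C[N:4]1[N:2](C)[N:7](C(=O)C(F)F)[C:1](C)=[CH:3]1`

Taken from left to right as drawn, the one reaction is a 1,3-dipolar cycloaddition of an azimine to an alkyne and so is the other.

In the bromo member and the methyl member alike, the left-hand side holds the same azimine: a chain of three nitrogens, N4, N2 and N7, with a methyl group on N4, a methyl group and a formal positive charge on N2, and a formal negative charge and the difluoroacetyl group on N7. Its partner in each case is an alkyne, with C1 triple-bonded to C3 and a hydrogen on C3. The right-hand side of each member is a single uncharged molecule, built around a ring of five atoms: N4, N2, N7, C1 and C3. Two bonds are new on that side: N4-C3 forms, and N7-C1 forms. The double bond N4-N2 drops to a single bond, the triple bond between C3 and C1 stands as a double bond on the right-hand side, and the two formal charges are gone. The one group changed from member to member is the substituent on C1: a bromine atom in the bromo member, a methyl group in the methyl member. On each side of each reaction it sits directly on C1, an atom whose bonds change.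

The structures of reactants and products were optimised once, in the gas phase, and both media use them; either member's reaction energy is a difference between the separate, relaxed molecules of the two sides: right-hand side less left-hand side; the level B3LYP-D3(BJ)/def2-SVP and electronic energy are common to the four reaction energies; reaction energies are ranked with their signs, the more negative being the lower, and not ranked at 1.0 kcal/mol or less apart.

For the reaction energy in the gas phase the calculation returns -66.6 kcal/mol for the bromo member and -65.4 kcal/mol for the methyl member; the bromo member's reaction energy is the lower of the two, by 1.2 kcal/mol.

In a conductor-like polarizable continuum model of acetonitrile the bromo member shows a reaction energy of -58.3 kcal/mol, the methyl member one of -55.7 kcal/mol; the two differ by 2.6 kcal/mol, with the bromo member the lower.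

Subtracting the bromo member's reaction energy from the methyl member's gives the energy of a formal exchange: the methyl member's reaction forwards, the bromo member's backwards.

From the gas phase to the conductor-like model of acetonitrile, +8.3 kcal/mol is the shift of the bromo member's reaction energy and +9.7 kcal/mol that of the methyl member's; the difference between the two changes by 1.4 kcal/mol, from +1.2 kcal/mol to +2.6 kcal/mol.

For 570 pairs from 377 reactions of the class, signs aside, the median is 6.7 kcal/mol for a reaction energy's shift and 1.4 kcal/mol for a difference's change, and 3.1 kcal/mol bounds the change in eight pairs out of ten; 447 pairs can be ranked in the gas phase, and in the conductor-like model of acetonitrile the ranking is unchanged in 399, reversed in 4 and lost, as too close, in 44; this pair is part of that count.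

For a pair of the class that was not counted, carry the difference in the gas phase over unchanged; eight times out of ten the difference in the conductor-like model of acetonitrile lies within 3.1 kcal/mol of that; the ranking is kept in 399 of 447 ranked pairs; single reaction energies are shifted at least twice as much, 6.7 kcal/mol against 1.4 kcal/mol in the median; the counts compare one setting with the other and give no verdict on the continuum model.

In this pair the difference changes by 1.4 kcal/mol, within the rule's 3.1 kcal/mol; and the bromo member keeps the lower reaction energy from the gas phase to the conductor-like model of acetonitrile.

How often such an estimate holds was counted on some computed cases of the class; for further cases it may hold less often.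

The gas-phase reaction energies are better taken from ωB97M-V/def2-TZVP, which on the same geometries gives -63.5 kcal/mol for the bromo member and -62.0 kcal/mol for the methyl member.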